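Which groups sit on the reacting atoms? The reaction as drawn is `COC(=O)O[C:9](=[CH2:6])[CH2:4][O:5][C:2](C)=[S:8]>>COC(=O)O[C:9]([CH2:6][S:8][C:2](C)=[O:5])=[CH2:4]`. As drawn, from left to right, this step is a [3,3] rearrangement of an O-allylic thiono compound to the S-allylic thiolo compound, drawn as one step.

In the reactant, C2 carries a methyl group, a double bond to S8 and a single bond to O5. O5 is joined to the methylene carbon C4, and C4 is joined to C9. C9 bears the methoxycarbonyloxy group through an oxygen atom and has a double bond to the terminal methylene carbon C6. C4 and C6 each carry two hydrogen atoms.

Which bonds change? S8-C6 forms as a new bond, and O5-C4 breaks. C2-O5 rises to a double bond, and S8-C2 drops to a single bond. C4-C9 rises to a double bond, and C9-C6 drops to a single bond.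

What do these atoms make at the saddle point? S8, C2, O5, C4, C9 and C6 form a ring of six atoms, a chair.

The barriers told here are electronic energies, all at B3LYP-D3(BJ)/def2-SVP; every structure stays as optimised in the gas phase; a solvent model changes the energy alone; every barrier is taken from the reactant at its lowest located minimum.

This step has a barrier of 32.1 kcal/mol in the gas phase and one of 29.6 kcal/mol in a conductor-like polarizable continuum model of acetonitrile; the shift with the change of medium is -2.5 kcal/mol.

With 367 steps of this class counted, the shifts centre on a median of -1.6 kcal/mol, with eight of ten inside -2.5 kcal/mol to -0.5 kcal/mol; this step is one of the counted; it lies at the lower edge of that span.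

If a further step of this class is in question, its barrier in the gas phase less 1.6 kcal/mol stands for the one in the conductor-like model of acetonitrile; the margin on that is 1.1 kcal/mol, the span's greatest distance from the median; the margin is on the shift alone, not on how true the continuum model is; with 1.1 kcal/mol of margin on 1.6 kcal/mol, eight cases of ten share the sign of the shift, while its size runs from -2.5 kcal/mol to -0.5 kcal/mol.

Carried out on this step, the rule gives 32.1 kcal/mol less 1.6 kcal/mol, that is 30.5 kcal/mol, while the conductor-like model of acetonitrile gives 29.6 kcal/mol, so that 0.9 kcal/mol lies between the two, inside the margin; the barrier in the gas phase, left as it is, lies 2.5 kcal/mol from the value computed in the conductor-like model of acetonitrile.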